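Methyl groups sit on all three nitrogens of the azimine, and a furan ring sits on one end of the alkyne, whose other end carries a hydrogen. The step as drawn, with its reacting atoms labelled, is `C/[N:9]=[N+:1](\C)[N-:8]C.c1cc([C:6]#[CH:3])co1>>C[N:9]1[N:1](C)[N:8](C)[C:6](c2ccoc2)=[CH:3]1`. The step drawn here, read from left to right, is a 1,3-dipolar cycloaddition of an azimine to an alkyne.

The azimine is an open chain of three nitrogens, with N1 in the middle and N9 and N8 at its ends. N9 is joined to N1 by a double bond and bears no formal charge. N1 carries a formal positive charge, N8 carries a formal negative charge, and N1-N8 is drawn as a single bond. Each nitrogen of the chain bears one methyl group. In the alkyne, C6 and C3 are linked by a triple bond. C3 bears the hydrogen, and C6 is bonded to a carbon of the furan, a five-membered ring of four carbons and one oxygen. The ring carbon that bears C6 stands one atom away from the oxygen and has no bond to it.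

Two bonds form: N9-C3 joins the doubly bonded end of the chain to the hydrogen-bearing alkyne carbon, and N8-C6 joins the negatively charged end to the furan-bearing alkyne carbon. N9-N1 drops to a single bond, and C3-C6, a triple bond in the alkyne, is a double bond in the product. The product holds a new five-membered ring of three nitrogens and two carbons, uncharged as drawn, in which each nitrogen bears its methyl group, C6 bears the furan and C3 bears the hydrogen.

Both barriers are electronic energies in the gas phase, counted from the separated molecules, on geometries from B3LYP-D3(BJ)/def2-SVP. +4.5 kcal/mol: by so much this step's barrier moves from B3LYP-D3(BJ)/def2-SVP, 13.0 kcal/mol, to B3LYP-D3(BJ)/def2-TZVP, 17.5 kcal/mol. Of its class 279 steps are computed alike: for them that move has a median of +5.2 kcal/mol, and eight of ten lie between +3.7 kcal/mol and +6.3 kcal/mol: this step lies inside that span. What to allow for on a next step of this class computed alike: 1.5 kcal/mol around the barrier at B3LYP-D3(BJ)/def2-SVP with the class's median added, as in eight of ten or more of these steps. For this step too the sum came within the allowance: 18.2 kcal/mol, 0.7 kcal/mol from its barrier at B3LYP-D3(BJ)/def2-TZVP; with nothing added the two barriers lie 4.5 kcal/mol apart; this step is one of the 279 steps counted.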